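`c1ccc([N+:2](=[CH2:8])[O-:4])cc1.Fc1ccccc1[C:9]#[CH:5]`

The ring in which the bonds change has five atoms, C8, N2, O4, C5 and C9, and the reaction draws them as `c1ccc([N+:2](=[CH2:8])[O-:4])cc1.Fc1ccccc1[C:9]#[CH:5]>>Fc1ccccc1[C:9]1=[CH:5][O:4][N:2](c2ccccc2)[CH2:8]1`. The step drawn here, read from left to right, is a 1,3-dipolar cycloaddition of a nitrone to an alkyne. On the left, N2 carries a positive formal charge, a phenyl group, the methylene end C8 and the negatively charged O4. The alkyne carries a fluorophenyl group on C9, and C5 is its terminal carbon. Two new bonds close the ring: C8-C9 and O4-C5. C8-N2 drops to a single bond, and the formal charges on N2 and O4 are gone in the product. C9-C5 is drawn triple on the left and double on the right.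

How high is the saddle point between these two sides? Which kind of energy does that height refer to, and from which zero is it counted? Unless the sentence names something else, read every energy as electronic energy at ωB97M-V/def2-TZVP on geometries from B3LYP-D3(BJ)/def2-SVP in the gas phase and every barrier as measured from the separated molecules. On that footing the step meets a 9.6 kcal/mol barrier in electronic energy above the separated molecules at ωB97M-V/def2-TZVP//B3LYP-D3(BJ)/def2-SVP in the gas phase.

The bare electronic energy is the start of a ladder. Zero-point energy is the vibrational energy that a molecule keeps even in its lowest vibrational state. Including it gives a 10.7 kcal/mol barrier in electronic energy with zero-point energy above the separated molecules at ωB97M-V/def2-TZVP//B3LYP-D3(BJ)/def2-SVP in the gas phase. Enthalpy comes next, with a 10.4 kcal/mol barrier in enthalpy above the separated molecules at ωB97M-V/def2-TZVP//B3LYP-D3(BJ)/def2-SVP in the gas phase. At B3LYP-D3(BJ)/def2-SVP in the gas phase, enthalpy in place of electronic energy moves the barrier, counted from the separated molecules, by 0.8 kcal/mol: the two values count as about the same. The harmonic treatment of free energy gives a 23.3 kcal/mol barrier in free energy (harmonic, 1 atm) above the separated molecules at ωB97M-V/def2-TZVP//B3LYP-D3(BJ)/def2-SVP in the gas phase. Low modes treated after Grimme give a 24.8 kcal/mol barrier in free energy (low modes after Grimme, 1 atm) above the separated molecules at ωB97M-V/def2-TZVP//B3LYP-D3(BJ)/def2-SVP in the gas phase. The standard state is the last setting to vary: the harmonic treatment then gives a 21.4 kcal/mol barrier in free energy (harmonic, 1 M) above the separated molecules at ωB97M-V/def2-TZVP//B3LYP-D3(BJ)/def2-SVP in the gas phase, and the treatment after Grimme gives a 22.9 kcal/mol barrier in free energy (low modes after Grimme, 1 M) above the separated molecules at ωB97M-V/def2-TZVP//B3LYP-D3(BJ)/def2-SVP in the gas phase.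

All of these count from the separated molecules. The two partners also form a complex at the reactant end of the path, and that minimum is a second zero. Counted from it, the step has a 17.0 kcal/mol barrier in electronic energy above the complex of the two partners at ωB97M-V/def2-TZVP//B3LYP-D3(BJ)/def2-SVP in the gas phase. The free-energy count from the same minimum gives an 18.4 kcal/mol barrier in free energy (low modes after Grimme, 1 atm) above the complex of the two partners at ωB97M-V/def2-TZVP//B3LYP-D3(BJ)/def2-SVP in the gas phase. The distance between the two zeros has its own value at the level of the geometries. Counted from the complex of the two partners the barrier in electronic energy at B3LYP-D3(BJ)/def2-SVP in the gas phase is 9.8 kcal/mol higher than counted from the separated molecules. The depth of the complex is no sharp number here: in a double-zeta basis close partners borrow each other's basis functions, and that lowers both the complex and the transition state by a few kcal/mol against the separated molecules.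

Where does the step lead? The step has a reaction energy of -45.8 kcal/mol in electronic energy between the minima at the two ends of the path at ωB97M-V/def2-TZVP//B3LYP-D3(BJ)/def2-SVP in the gas phase. The path shows a reaction energy of -45.7 kcal/mol in electronic energy between the minima at the two ends of the path at B3LYP-D3(BJ)/def2-SVP in the gas phase.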